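`C[C:2](C)=[N+:6]=[N-:8].C[C:1](C)=[N:9]C(F)(F)F`

Note to self, reacting atoms and their neighbours: C2 of `C[C:2](C)=[N+:6]=[N-:8]` carries two methyl groups, C1 of `C[C:1](C)=[N:9]C(F)(F)F` carries two methyl groups as well, and N9, the imine nitrogen, carries a trifluoromethyl group. Whole step as drawn: `C[C:2](C)=[N+:6]=[N-:8].C[C:1](C)=[N:9]C(F)(F)F>>C[C:2]1(C)[N:6]=[N:8][N:9](C(F)(F)F)[C:1]1(C)C`. As drawn, from left to right, this step is a 1,3-dipolar cycloaddition of a diazo compound to an imine.

The diazo molecule is a chain of three atoms, C2, N6 and N8, with a formal positive charge on N6 and a formal negative charge on the terminal N8. The imine has its double bond between C1 and N9. Two bonds form: C2-C1 links the two carbons, and N8-N9 links the terminal nitrogen of the diazo molecule to the imine nitrogen. C2-N6 drops to a single bond, and so does C1-N9. New in the uncharged product is a five-membered ring of C2, N6, N8, N9 and C1. In it C1 is bonded to C2 and N9 beside its two methyl groups, C2 to C1 and N6 beside its two, and N9 to C1, N8 and the trifluoromethyl group.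

Both barriers are electronic energies in the gas phase, counted from the separated molecules, on geometries from B3LYP-D3(BJ)/def2-SVP. From M06-2X/def2-TZVP to ωB97M-V/def2-TZVP this step's barrier goes from 13.9 kcal/mol to 12.5 kcal/mol: by -1.4 kcal/mol. The median move among 68 steps of its class computed alike is -1.8 kcal/mol; between -2.4 kcal/mol and -0.9 kcal/mol fall eight of ten moves: this step lies inside that span. A next step of this class computed alike: its barrier at M06-2X/def2-TZVP plus the class's median, give or take 0.9 kcal/mol, is what to expect at ωB97M-V/def2-TZVP: it held in eight of ten or more of these steps. The bare distance between this step's two barriers is 1.4 kcal/mol; the sum with the median is 12.1 kcal/mol, 0.4 kcal/mol the distance left: within the allowance. This step belongs to the 68 steps counted.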